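How much of the one new bond exists at the saddle point of this step, and how high does that saddle point lie?

The step as drawn is `C[C:3]#[N+:8][C-:6](C1CCC1)[C:7](C)=[O:5]>>C[c:3]1[n:8][c:6](C2CCC2)[c:7](C)[o:5]1`.

As drawn, from left to right, this step is a ring closure of a C-acyl nitrile ylide to an oxazole.

What stands around the reacting atoms? C3 carries a methyl group and a triple bond to N8, which bears the formal positive charge. C6 bears the formal negative charge and the cyclobutane ring. C7 holds a second methyl group and a double bond to O5.

Which bonds have to change? C3-O5 forms. The product holds a five-membered ring. C7-O5 drops to a single bond, and C6-C7 gains double-bond character. C3-N8, drawn triple on the left, becomes part of the ring on the right.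

How close have C3 and O5 come at the saddle point? The optimised structure has C3-O5 measuring 2.47 Å at the transition state, set beside C3-O5 measuring 1.36 Å at the product end of the path.

How far has each bond moved on the way there? The bond orders are of Wiberg's kind, in the IAO basis and the charges are IAO charges, at B3LYP-D3(BJ)/def2-SVP. The new bond shows a bond order of 0.18 for C3-O5 at the transition state, and C3-O5 has covered 10% of the way to its product bond order. The bonds of the old framework show a bond order of 1.65 for C7-O5, a bond order of 1.17 for C6-C7 and a bond order of 2.14 for C3-N8. This is an early transition state.

Does charge pass between the two ends of the new bond on the way up? The calculation has 0.05 e on C3 at the reactant end of the path and 0.14 e on C3 at the transition state. Beside them stand -0.46 e on O5 at the reactant end of the path and -0.47 e on O5 at the transition state.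

How high is the climb? The level is ωB97X-D/def2-SVP//B3LYP-D3(BJ)/def2-SVP in the gas phase and the energies are given in electronic energy, unless something else is named; a barrier is counted from the minimum at the reactant end of the path. The calculation gives a 2.0 kcal/mol barrier in electronic energy above the minimum at the reactant end of the path at ωB97X-D/def2-SVP//B3LYP-D3(BJ)/def2-SVP in the gas phase.

Where does the step end? The path closes with a reaction energy in electronic energy between the minima at the two ends of the path at ωB97X-D/def2-SVP//B3LYP-D3(BJ)/def2-SVP in the gas phase that comes to -51.3 kcal/mol.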